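Drawn as `N1(CCCc2ccccc21)[CH2:2]c1nn2c(c1)N(C(C)=O)CCC2.c12C([N:4](C(c2cccc1)=O)[O:3])=O>>C1N(C(=O)C)c2cc([CH:2]N3CCCc4ccccc34)nn2CC1.c12c(C(=O)[N:4]([OH:3])C2=O)cccc1`, how high is the barrier of this step, and what lengths do its changing bonds take at the saddle point?

In the substrate, C2 is a methylene carbon that bears H2. It is bonded to the nitrogen of a benzene-fused six-membered ring and to a carbon of a five-membered ring with two adjacent nitrogens. In the phthalimide oxyl, the radical centre is drawn on O3, which sits on N4 of a five-membered ring between two carbonyl groups. C2-H2 breaks and H2-O3 forms. In the products, O3 carries the former H2 and the radical centre is drawn on C2. This is a hydrogen atom transfer to the phthalimide N-oxyl radical.

The forecaster saw the drawings, the changing bonds, the method and the questions, but no number. The forecaster reasoned that C2 would be doubly activated, by the neighbouring nitrogen lone pair and by delocalisation into the five-membered ring. It argued that the two imide carbonyl groups would make the oxyl electrophilic and that polar stabilisation should lower the barrier further. The forecaster thought that some attraction between the partners would be lost at a nearly linear transfer geometry. It judged that this activated site should react more easily than a simple benzylic position. The forecaster concluded that the barrier should sit below the cost for such a position. It reasoned that the bond at C2 should be weaker than the oxygen-hydrogen bond made in the product. The forecaster expected an early transition state on that account, though not an extremely early one. It thought that a transfer between heavy atoms would keep substantial symmetry. The forecaster expected C2-H2 to be stretched from its usual length, and it expected the forming H2-O3 bond to remain the longer of the two.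

For the energies, the scale is gas-phase electronic energy, from the partners' complex. The source of both geometries and energies is a neural network potential, OrbMol v2. The potential mimics ωB97M-V with def2-TZVPD. A small network taught on like steps at the potential's target DFT level adjusted the electronic energies and left the geometries unchanged.

The height of the step comes out as an 18.8 kcal/mol barrier; the blind guess of 7.0 kcal/mol for the barrier proved 11.8 kcal/mol too low. The step also carries a -4.3 kcal/mol reaction energy between the path's two minima, with the products still together as one complex. The start is one located arrangement of the partners, in one conformer, which need not be the lowest.

For the bond that breaks, the calculation gives C2-H2 measuring 1.09 Å in the path's first minimum and C2-H2 at 1.24 Å in the transition structure. The guess of 1.24 Å for C2-H2 proved right to the printed digit.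

On the oxyl side, the optimised structures have an N4-O3 separation of 1.25 Å in the path's first minimum, then N4-O3 at 1.32 Å in the transition structure, then N4-O3 at 1.36 Å at the product end.

For the bond that forms, the product side shows H2-O3 measuring 0.99 Å in the path's last minimum. The saddle point shows H2-O3 measuring 1.39 Å at the saddle point; the forecast of 1.29 Å for H2-O3 came out 0.10 Å too short. Electronic energies contain no zero-point energy, and a hydrogen moves in this step. A hydrogen bond that is not drawn joins the former H2 to a ring nitrogen (two bonds from C2) at the end.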